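Bonds to keep straight in `O=C1CC/[N+:8](=[CH:1]\c2ccc(F)cc2)[N-:9]1.C[CH:4]=[O:2]>>C[C@@H:4]1[C@H:1](c2ccc(F)cc2)[N:8]2CCC(=O)[N:9]2[O:2]1`: C1-C4 and N9-O2 are the two that form. Nothing breaks outright as drawn. C1-N8 drops to a single bond, and C4-O2 drops to a single bond.

On the left, C1 carries the fluorophenyl group and is double-bonded to N8, which has the formal plus charge. N9, next to it, has the formal minus charge. N8 and N9 are both members of a five-membered ring that also holds two methylene carbons and a carbonyl carbon bonded to N9. The partner brings C4, with its methyl group, double-bonded to O2. So C1 ends up bonded to C4 and N9 to O2, and a new five-membered ring closes through C1, C4, O2, N9 and N8.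

The step drawn here, read from left to right, is a 1,3-dipolar cycloaddition of an azomethine imine to a carbonyl group. This way round is one of two ways in which these two partners could add; calculation alone does not settle which way such partners take in an experiment.

The calculation has an endo saddle point for this route. That structure and the minima on both sides were optimised at B3LYP-D3(BJ)/def2-SVP. Two other levels stand beside it as single points on those geometries: B3LYP/def2-SVP and PBE0-D3(BJ)/def2-SVP. How high is the barrier to making C1-C4 and N9-O2? How far does that number differ from level to level?

The setting, unless another is named: electronic energy, B3LYP-D3(BJ)/def2-SVP, the gas phase, with a barrier measured from the separated molecules. The shifts go into these notes ahead of the barriers. The dispersion term comes up for B3LYP/def2-SVP: at B3LYP-D3(BJ)/def2-SVP, in electronic energy, the D3(BJ) dispersion term lowers the barrier, counted from the separated molecules, by 8.5 kcal/mol. For the other single point, from B3LYP-D3(BJ)/def2-SVP to PBE0-D3(BJ)/def2-SVP//B3LYP-D3(BJ)/def2-SVP the barrier, counted from the separated molecules, falls by 2.9 kcal/mol; both barriers are in electronic energy in the gas phase.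

As for the barriers themselves, on the geometries optimised at B3LYP-D3(BJ)/def2-SVP, the saddle point's and those of the minima on both sides, the barrier in electronic energy above the separated molecules in the gas phase comes to 23.6 kcal/mol at B3LYP-D3(BJ)/def2-SVP, 32.1 kcal/mol at B3LYP/def2-SVP and 20.7 kcal/mol at PBE0-D3(BJ)/def2-SVP.

Now the reaction energies, in that same order. The step carries a 13.2 kcal/mol reaction energy in electronic energy between the separate, relaxed molecules of the two sides at B3LYP-D3(BJ)/def2-SVP in the gas phase. Beside it stands a 21.1 kcal/mol reaction energy in electronic energy between the separate, relaxed molecules of the two sides at B3LYP/def2-SVP//B3LYP-D3(BJ)/def2-SVP in the gas phase. The third entry is a 5.6 kcal/mol reaction energy in electronic energy between the separate, relaxed molecules of the two sides at PBE0-D3(BJ)/def2-SVP//B3LYP-D3(BJ)/def2-SVP in the gas phase.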